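I start with the drawing: `CC(=O)c1ccc([S@:1](=O)[O:2][CH2:9][C:8](C)=[CH2:5])cc1>>CC(=O)c1ccc([S:1](=O)([CH2:5][C:8](C)=[CH2:9])=[O:2])cc1`. S1 carries an aryl ring, an unlabelled oxygen and O2. The ring has an acetyl group para to S1. O2 is bonded to the methylene C9, and C9 is bonded to C8. C8 bears a methyl group and the double bond to the methylene end C5.

The step drawn here, read from left to right, is a [2,3] rearrangement of an allyl sulfinate to an allyl sulfone.

I read the changes off the two sides. C5-S1 forms and C9-O2 breaks. C8-C9 rises to a double bond, C5-C8 drops to a single bond, and O2-S1 rises to a double bond. At the transition state the reacting atoms form a ring of five atoms.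

Now I ask for the height. How high is this saddle point? From which point do I count it? Does the number move from one level to another, and what does the medium do to it?

I fix my terms here: the setting, unless another is named: electronic energy, ωB97M-V/def2-TZVP//B3LYP-D3(BJ)/def2-SVP, the gas phase, with a barrier measured from the reactant at its lowest located minimum. The calculation puts the step at a barrier of 37.7 kcal/mol above the reactant at its lowest located minimum, in electronic energy at ωB97M-V/def2-TZVP//B3LYP-D3(BJ)/def2-SVP in the gas phase.

Next I take the starting point. The path has a minimum of its own at the reactant end. Counted from there, the same saddle point carries a barrier of 36.6 kcal/mol above the minimum at the reactant end of the path, in electronic energy at ωB97M-V/def2-TZVP//B3LYP-D3(BJ)/def2-SVP in the gas phase.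

Now the level. I keep the geometries and change the method. One set of structures, the saddle point and the minima on both sides as optimised at B3LYP-D3(BJ)/def2-SVP, gives a barrier in electronic energy above the reactant at its lowest located minimum in the gas phase of 36.1 kcal/mol at B3LYP-D3(BJ)/def2-SVP, 34.2 kcal/mol at B3LYP-D3(BJ)/6-31G(d), 43.4 kcal/mol at M06-2X/6-31G(d), 36.8 kcal/mol at ωB97X-D/def2-TZVP and 37.7 kcal/mol at ωB97M-V/def2-TZVP.

I take the shifts one at a time, each against the level of the geometries. The first one: set against B3LYP-D3(BJ)/def2-SVP, B3LYP-D3(BJ)/6-31G(d)//B3LYP-D3(BJ)/def2-SVP lowers the barrier, counted from the reactant at its lowest located minimum, by 1.9 kcal/mol; both barriers are in electronic energy in the gas phase. The second one: set against B3LYP-D3(BJ)/def2-SVP, M06-2X/6-31G(d)//B3LYP-D3(BJ)/def2-SVP raises the barrier, counted from the reactant at its lowest located minimum, by 7.3 kcal/mol; both barriers are in electronic energy in the gas phase. The third one: set against B3LYP-D3(BJ)/def2-SVP, ωB97X-D/def2-TZVP//B3LYP-D3(BJ)/def2-SVP moves the barrier, counted from the reactant at its lowest located minimum, by 0.7 kcal/mol: the two values count as about the same; both barriers are in electronic energy in the gas phase.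

The medium comes last. I have two solvents, each with two continuum models. For the first solvent, the barrier, counted from the reactant at its lowest located minimum, falls by 1.6 kcal/mol on the way from the gas phase into a conductor-like polarizable continuum model of toluene, at B3LYP-D3(BJ)/def2-SVP, in electronic energy. With its other model, the barrier, counted from the reactant at its lowest located minimum, falls by 1.1 kcal/mol on the way from the gas phase into the SMD (solvation model based on density) continuum model of toluene, at B3LYP-D3(BJ)/def2-SVP, in electronic energy. For the second solvent, the barrier, counted from the reactant at its lowest located minimum, falls by 3.0 kcal/mol on the way from the gas phase into a conductor-like polarizable continuum model of acetonitrile, at B3LYP-D3(BJ)/def2-SVP, in electronic energy. With its other model, the barrier, counted from the reactant at its lowest located minimum, falls by 2.3 kcal/mol on the way from the gas phase into the SMD (solvation model based on density) continuum model of acetonitrile, at B3LYP-D3(BJ)/def2-SVP, in electronic energy.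

Where does the step lead? The path closes with a reaction energy of 3.1 kcal/mol between the minima at the two ends of the path, in electronic energy at B3LYP-D3(BJ)/def2-SVP in the gas phase. The step ends with a reaction energy of -10.8 kcal/mol between the minima at the two ends of the path, in electronic energy at ωB97M-V/def2-TZVP//B3LYP-D3(BJ)/def2-SVP in the gas phase.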